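Take the step as drawn: `COC(=O)[CH:9]=[N+:7]=[N-:8].CC(C)(C)C[C:3]#[CH:6]>>COC(=O)[C@H:9]1[N:7]=[N:8][CH:6]=[C:3]1CC(C)(C)C`. On the diazo side, C9 carries the methyl ester group and one hydrogen, and N7 and N8 are the two nitrogens attached in a row to it. On the alkyne side, C6 is the open end with its one hydrogen, and C3 carries a methylene group that leads on to a tert-butyl group. As drawn, from left to right, this step is a 1,3-dipolar cycloaddition of a diazo compound to an alkyne.

Two bonds form, C9-C3 and N8-C6, and they close a ring of five atoms: C9, N7, N8, C6 and C3. In the product C9-N7 drops to a single bond, and C3-C6 is drawn as a double bond. The ester group stays on C9, and the tert-butyl chain stays on C3. At the saddle point the reacting atoms form a ring of five atoms, and the carbonyl group on C9 is s-trans, with its oxygen on the side of its bond to C9 away from the double bond C9-N7.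

The saddle point and the minima on both sides were optimised at B3LYP-D3(BJ)/def2-SVP, and every other level is a single point on those structures. What does it cost to reach this saddle point? How far does that number differ from level to level, and how far does the energy of the whole reaction differ? Here the level is B3LYP-D3(BJ)/def2-SVP in the gas phase, energies are told in electronic energy and a barrier is measured from the separated molecules, save where something else is named.

For this saddle point the calculation gives a barrier of 14.9 kcal/mol at B3LYP-D3(BJ)/def2-SVP in the gas phase, in electronic energy, above the separated molecules. A single point with a second basis set comes to a barrier of 13.2 kcal/mol at B3LYP-D3(BJ)/6-31G(d)//B3LYP-D3(BJ)/def2-SVP in the gas phase, in electronic energy, above the separated molecules. A third basis set brings a barrier of 18.7 kcal/mol at B3LYP-D3(BJ)/def2-TZVP//B3LYP-D3(BJ)/def2-SVP in the gas phase, in electronic energy, above the separated molecules. Next stands a barrier of 17.6 kcal/mol at PBE0-D3(BJ)/def2-TZVP//B3LYP-D3(BJ)/def2-SVP in the gas phase, in electronic energy, above the separated molecules. Another single point has a barrier of 19.8 kcal/mol at ωB97M-V/def2-TZVP//B3LYP-D3(BJ)/def2-SVP in the gas phase, in electronic energy, above the separated molecules. Last among the barriers comes a barrier of 18.3 kcal/mol at ωB97X-D/def2-SVP//B3LYP-D3(BJ)/def2-SVP in the gas phase, in electronic energy, above the separated molecules.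

Now the two ends of the step, the reactants and the product. Here the calculation arrives at a reaction energy of -45.5 kcal/mol at B3LYP-D3(BJ)/def2-SVP in the gas phase, in electronic energy, between the separate, relaxed molecules of the two sides. With the second basis set the figure is a reaction energy of -49.3 kcal/mol at B3LYP-D3(BJ)/6-31G(d)//B3LYP-D3(BJ)/def2-SVP in the gas phase, in electronic energy, between the separate, relaxed molecules of the two sides. The third basis set brings a reaction energy of -39.0 kcal/mol at B3LYP-D3(BJ)/def2-TZVP//B3LYP-D3(BJ)/def2-SVP in the gas phase, in electronic energy, between the separate, relaxed molecules of the two sides. Next stands a reaction energy of -49.0 kcal/mol at PBE0-D3(BJ)/def2-TZVP//B3LYP-D3(BJ)/def2-SVP in the gas phase, in electronic energy, between the separate, relaxed molecules of the two sides. Another single point has a reaction energy of -47.1 kcal/mol at ωB97M-V/def2-TZVP//B3LYP-D3(BJ)/def2-SVP in the gas phase, in electronic energy, between the separate, relaxed molecules of the two sides. The last of them comes to a reaction energy of -51.8 kcal/mol at ωB97X-D/def2-SVP//B3LYP-D3(BJ)/def2-SVP in the gas phase, in electronic energy, between the separate, relaxed molecules of the two sides.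

How far does each barrier lie from the one at the level of the geometry? Taking the levels in the same order, in electronic energy in the gas phase, the change from B3LYP-D3(BJ)/def2-SVP to B3LYP-D3(BJ)/6-31G(d)//B3LYP-D3(BJ)/def2-SVP lowers the barrier, counted from the separated molecules, by 1.7 kcal/mol. Then, in electronic energy in the gas phase, the change from B3LYP-D3(BJ)/def2-SVP to B3LYP-D3(BJ)/def2-TZVP//B3LYP-D3(BJ)/def2-SVP raises the barrier, counted from the separated molecules, by 3.8 kcal/mol. Next in the row, in electronic energy in the gas phase, the change from B3LYP-D3(BJ)/def2-SVP to PBE0-D3(BJ)/def2-TZVP//B3LYP-D3(BJ)/def2-SVP raises the barrier, counted from the separated molecules, by 2.7 kcal/mol. After that, in electronic energy in the gas phase, the change from B3LYP-D3(BJ)/def2-SVP to ωB97M-V/def2-TZVP//B3LYP-D3(BJ)/def2-SVP raises the barrier, counted from the separated molecules, by 4.9 kcal/mol. Finally, in electronic energy in the gas phase, the change from B3LYP-D3(BJ)/def2-SVP to ωB97X-D/def2-SVP//B3LYP-D3(BJ)/def2-SVP raises the barrier, counted from the separated molecules, by 3.4 kcal/mol.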